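Made and broken in `C1COC([C@H:9]([CH:5]=[CH2:4])[O:1][C:3]#[N:7])O1>>C1COC(/[CH:9]=[CH:5]\[CH2:4][N:7]=[C:3]=[O:1])O1`: N7-C4 forms and O1-C9 breaks. The step drawn here, read from left to right, is a [3,3]-sigmatropic rearrangement of an allylic cyanate or thiocyanate to an isocyanate or isothiocyanate. In the reactant, C9 is a stereocentre carrying one hydrogen, O1, the vinyl carbon C5 and a carbon of a five-membered ring with two oxygen atoms, the dioxolane; that ring carbon holds both ring oxygens and one hydrogen. O1 links C9 to the cyano group, whose C3 is triply bonded to N7. C5 is doubly bonded to C4, a methylene end. The product is an isocyanate on a methylene: C4 now carries N7, and N7, C3 and O1 make up a chain of two cumulated double bonds. C3-O1 rises to a double bond, N7-C3 goes from triple to double, C5-C4 drops to a single bond and C9-C5 rises to a double bond. C9 bears one hydrogen and the ring carbon in the product, with that ring carbon and C4 drawn cis across the new alkene. At the saddle point the reacting atoms O1, C3, N7, C4, C5 and C9 form a ring of six atoms. Barriers are heights above the reactant at its lowest located minimum; the level is B3LYP-D3(BJ)/def2-SVP throughout, and the kind of energy is electronic; the geometries are those optimised in the gas phase, and a solvent model enters by single-point energies on them. This step has a barrier of 14.4 kcal/mol in a conductor-like polarizable continuum model of acetonitrile and one of 14.0 kcal/mol in the SMD (solvation model based on density) continuum model of acetonitrile; that makes a shift of -0.4 kcal/mol. With 384 steps of this class counted, the barrier shifts by a median of -0.7 kcal/mol, in eight of ten steps by -1.3 kcal/mol to -0.3 kcal/mol; this step, itself counted, lies within that span. If a further step of this class is in question, its barrier in the conductor-like model of acetonitrile less 0.7 kcal/mol stands for the one in the SMD model of acetonitrile; the margin that goes with the estimate is 0.6 kcal/mol (so far does the span reach from its median); the margin tells how well the one model's barrier can stand in for the other's, nothing on either model's accuracy; more than half of the median shift is margin here (0.6 kcal/mol of 0.7 kcal/mol): the direction carries to a further step, the size much less so. On the present step 14.4 kcal/mol less 0.7 kcal/mol comes out at 13.7 kcal/mol, while the SMD model of acetonitrile gives 14.0 kcal/mol, so that 0.3 kcal/mol lies between the two, inside the margin; the barrier in the conductor-like model of acetonitrile, left as it is, lies 0.4 kcal/mol from the value computed in the SMD model of acetonitrile.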